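`C[S@@:4]([CH2:5][CH3:1])=[N:6]S(=O)(=O)c1cccc(F)c1`

Start at the sulfur and look at what it carries: S4 bears a methyl group, an ethyl group and the nitrogen N6, and N6 in turn bears a sulfonyl group with a meta-fluorophenyl ring. Write the step out: `C[S@@:4]([CH2:5][CH3:1])=[N:6]S(=O)(=O)c1cccc(F)c1>>[CH2:1]=[CH2:5].C[S:4][NH:6]S(=O)(=O)c1cccc(F)c1`

The step drawn here, read from left to right, is a syn elimination of a sulfilimine over five centres, the nitrogen taking the beta hydrogen, giving an alkene and a sulfenamide.

What do you have on the left? One neutral molecule, the sulfilimine, with its sulfur drawn as a stereocentre and joined to nitrogen by a double bond. Where does the hydrogen that changes partners start? H1 is one of the three hydrogens on C1, the methyl end of the ethyl group, and C5 is the methylene carbon between C1 and S4. Which bonds are gone on the right? H1-C1 breaks and C5-S4 breaks, two bonds lost. Which bond is new? H1-N6 forms, and it gives N6 a hydrogen that it lacks on the left. C1-C5, a single bond on the left, rises to a double bond on the right. What do you find on the product side? Two molecules, both neutral. One is ethene, `[CH2:1]=[CH2:5]`, built from C1 and C5 with their remaining hydrogens. The other is the sulfenamide `C[S:4][NH:6]S(=O)(=O)c1cccc(F)c1`, in which N6 has the former H1 and a single bond to sulfur, and S4 is drawn with no stereocentre.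

Everything here is at B3LYP-D3(BJ)/def2-SVP in the gas phase, the geometries and harmonic frequencies too; a reaction energy here is the product side's energy less the reactant side's, taken between the separate, relaxed molecules of the two sides; the class is one in which one molecule becomes two; each species counts as an ideal gas at 1 atm, 298.15 K. The correction of this step is -13.8 kcal/mol: its reaction energy is 1.0 kcal/mol in electronic energy and -12.8 kcal/mol in free energy. The entropy term alone comes to -11.6 kcal/mol: two molecules move and turn freely where one did, and what was vibration is now free motion; the rest of the correction, -2.2 kcal/mol, is zero-point energy and thermal enthalpy. Leaving the class aside and counting all 8,144 computed steps in which one molecule becomes two, none larger than 24 non-hydrogen atoms, -15.1 kcal/mol is the median correction, and from -17.1 kcal/mol to -13.3 kcal/mol lie four in five; without a class to go by, the estimate is the electronic reaction energy less 15.1 kcal/mol, give or take 2.0 kcal/mol. The margin is too narrow for some kinds of splitting, though, which take off about 18 kcal/mol. Set apart as this class, 39 counted steps show a median correction of -14.2 kcal/mol, with -15.4 kcal/mol to -13.5 kcal/mol for four in five; this step lies inside that range. With the class known, take 14.2 kcal/mol off a further step's electronic reaction energy to get the one in free energy, with a margin of 1.2 kcal/mol, as far as that range reaches from the median; a margin here is on the correction alone, not on the reaction energy's own accuracy. On this step the coarser rule gives -14.1 kcal/mol against -12.8 kcal/mol computed: 1.3 kcal/mol apart, inside the coarser rule's margin of 2.0 kcal/mol. The class's rule, worked likewise: 1.0 kcal/mol less 14.2 kcal/mol gives -13.2 kcal/mol, 0.4 kcal/mol from the computed -12.8 kcal/mol, inside the class's margin of 1.2 kcal/mol; the nearer estimate is the class's.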